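The bonds to be made in `CC[C:3](C)=[N+:7]=[N-:4].C[C:8]#[CH:5]>>CC[C@@:3]1(C)[N:7]=[N:4][C:8](C)=[CH:5]1` are C3-C5 and N4-C8, and no bond has to break outright. C3-N7, drawn double in the diazo compound, drops to a single bond, and C5-C8, drawn triple in the alkyne, ends as a double bond. N7-N4 is drawn double in the reactant and in the product. The diazo partner offers a chain of three atoms, C3, N7 and N4, with a formal plus on N7 and a formal minus on N4. C3 carries a methyl group and an ethyl group and has no hydrogen. The alkyne partner offers two atoms: C8 bears a methyl group and C5 bears a hydrogen. The ends of the chain, C3 and N4, take up the new partners, while N7 stays between them and gains no new neighbour. C3 binds C5 and N4 binds C8. Both new bonds belong to this one step, and at the transition state the reacting atoms form a ring of five atoms. The product is a five-membered ring, with three atoms from one partner and two from the other, running C3, N7, N4, C8, C5 and back to C3. In the product the methyl group of the alkyne stands on C8, next to N4, and the hydrogen stands on C5, next to C3. C3 now has four different neighbours, namely the methyl group, the ethyl group, N7 and C5, and is a stereocentre. The formal charges of the diazo unit are gone from the drawn product. How high is the barrier of this step?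

No structure was relaxed in a solvent: each number there rests on single points at the gas-phase geometries and is set against the gas phase; energies are electronic, at B3LYP-D3(BJ)/def2-SVP, the barrier counted from the complex of the two partners; 0.5 kcal/mol or less counts as about the same. The calculation gives the step a barrier of 15.2 kcal/mol in the gas phase. In acetonitrile the conductor-like model raises the barrier by 0.3 kcal/mol and SMD lowers it by 0.1 kcal/mol: both count as about the same as in the gas phase. In toluene the conductor-like model raises the barrier by 0.2 kcal/mol and SMD lowers it by 0.2 kcal/mol: both count as about the same as in the gas phase. Between the two solvents in the conductor-like model the barrier differs by 0.1 kcal/mol, which counts as about the same. The charges are IAO charges. The labelled atoms are C3, N7 and N4 of the diazo unit and C5 and C8 of the alkyne: C3-C5 and N4-C8 form between them, C3-N7 drops to a single bond, C5-C8 ends as a double bond, and N7-N4 stands double as drawn on both sides of the arrow. The labelled atoms bear 0.12 e less charge, whatever its sign, at the transition state than at the reactant end of the path. Of every 100 steps computed alike whose labelled atoms bear over 0.10 e less charge, signs aside, at the transition state, acetonitrile in the conductor-like model lowers the barrier in 31, leaves it about the same in 35 and raises it in 34: this step is one of the 35 with about the same barrier; in SMD acetonitrile leaves this step's barrier about the same.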